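The groups next to the metal come first, and the step under study reads `c1c[c:4]([I:3])cnc1COc1cc2n(n1)CCCC2.[Cu:2]<-1([N:1]2C(CCC2)=O)<-[n]2c(-c3[n]1cccc3)cccc2>>[Cu:2]<-1([c:4]2ccc(COc3cc4CCCCn4n3)nc2)(<-[n]2c(cccc2)-c2cccc[n]21)([I:3])[N:1]1CCCC1=O`. At the start Cu2 carries bipyridine and a deprotonated pyrrolidinone. The bipyridine holds copper through both ring nitrogens, and the pyrrolidinone holds it through N1, the ring nitrogen beside its carbonyl group. In the drawing an arrow marks a bond for which the ligand gives both electrons. The source of coordinates and energies is OrbMol v2, which is a neural network potential. The two molecules form a single complex at the start. At the start the aryl halide lies beside the complex and is not bound to Cu2, so the barrier holds its whole approach. That aryl halide is a pyridine with iodine I3 on C4, and the ring carbon beside the ring nitrogen carries a methyleneoxy arm ending in a pyrazole with a fused ring of methylene groups. In the drawing Cu2-C4 and Cu2-I3 form while C4-I3 breaks. The step is the cleavage of an aryl-halogen bond at a neutral copper complex, an oxidative addition. In the final form both bipyridine nitrogens and N1 stay on Cu2, beside the new aryl group and iodine I3.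

The forecaster was given the drawing, the kind of step, the method and a note on the starting form, and no number. The forecaster began at the metal, reading it as an electron-rich copper centre onto which the neutral bipyridine and the strongly donating N1 pushed density, and it took this donation as what made insertion into C4-I3 feasible at all. Yet the final centre looked crowded and oxidised, and copper gives up d electrons reluctantly, so it judged the step uphill with a substantial barrier. The forecaster credited the aryl ring with some help, reasoning that an electron-poor pyridine lowered the carbon-iodine antibonding orbital and that iodide was the most polarisable halide leaving group, though it noted that C4 sat meta to the ring nitrogen and judged the heteroaryloxymethyl arm too remote to matter. It reasoned that gas-phase dispersion and weak contacts stabilised the start, which added to the apparent barrier. The new bonds to copper, it judged, did not fully repay the broken bond and the cost of oxidising the metal, which pointed to a late, product-like saddle point. There it pictured Cu2-C4 almost formed and C4-I3 stretched as in a concerted insertion.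

The calculation now answers this forecast, energies first. OrbMol v2 approximates ωB97M-V/def2-TZVPD; a small network taught at this level on like steps corrected the electronic energies. The complex was taken as a singlet throughout. Gas-phase electronic energy is meant, counted from the starting form. The step climbs to a saddle point 24.0 kcal/mol above the start. A single arrangement and conformer of the partners was followed, and a lower one is not ruled out. The guess for the barrier, 27.0 kcal/mol, came out 3.0 kcal/mol too high. The final form faces a return barrier of 3.2 kcal/mol. Counted from the start, the final form is 20.8 kcal/mol higher. On the end minus the start the forecaster said 11.0 kcal/mol, which is 9.8 kcal/mol too low. The earlier and later steps of the cycle were not calculated. The geometry comes next, beginning with the new bond to the aryl carbon. At the top of the barrier Cu2-C4 is 2.00 Å, in the final form 1.90 Å. For Cu2-C4 in the transition structure the guess, 2.00 Å, equals what was computed. In the starting form C4-I3 is 2.08 Å, at the top of the barrier 2.47 Å, in the final form 2.99 Å. The guess of 2.42 Å for C4-I3 in the transition structure turned out 0.05 Å too short. The iodine and the amide nitrogen complete the bond lengths at copper. At the top of the barrier Cu2-I3 is 2.50 Å, in the final form 2.46 Å. Cu2-N1 passes from 1.98 Å at the top of the barrier to 1.91 Å in the final form. The angles at copper finish the answer. The angle C4-Cu2-I3 moves from 66° at the top of the barrier to 86° in the final form. At the top of the barrier the angle N1-Cu2-C4 is 98°, in the final form 87°. Copper holds one nitrogen of the chelating ligand only loosely at the end of this step.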